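`CC[C:9](CC#N)([CH2:2]C)[S@:1](C)=[O:5]`

On the left of this drawing, C9 bears S1 and three carbon groups: `CC[C:9](CC#N)([CH2:2]C)[S@:1](C)=[O:5]>>CC/[C:9](CC#N)=[CH:2]\C.C[S:1][OH:5]`. As drawn, from left to right, this step is a sulfoxide syn elimination. The three carbon groups on C9 are an ethyl group, a cyanomethyl group, and another ethyl group whose methylene carbon is C2. Besides C9, S1 carries a methyl group and O5, and the sulfur-oxygen link is drawn as a double bond. S1 is a stereocentre as drawn. C2 carries H2, a further hydrogen and a methyl group. On the right stand two separate molecules. One is an alkene, in which C2-C9 rises to a double bond. In this alkene, C9 bears the ethyl and cyanomethyl groups, C2 bears a methyl group and one hydrogen, and the methyl group on C2 and the ethyl group on C9 are drawn cis. The other molecule is methanesulfenic acid, with S1 bonded to a methyl group and by a single bond to O5, and with the former H2 on O5. Two bonds break, C9-S1 and H2-C2. One bond forms, H2-O5. H2 passes from C2 to O5.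

Reaction energies are differences between the separate, relaxed molecules of the two sides; both levels are run on one set of geometries, from B3LYP-D3(BJ)/def2-SVP; all energies are electronic energies in the gas phase. For this step the calculation gives a reaction energy of 9.8 kcal/mol at B3LYP-D3(BJ)/def2-SVP and of 14.8 kcal/mol at ωB97M-V/def2-TZVP: the reaction energy shifts by +5.0 kcal/mol. Within the class, over 121 counted steps, the shift has a median of +6.0 kcal/mol, eight of ten from +4.6 kcal/mol to +7.3 kcal/mol; this step is among those counted and lies inside that span. On a further step of the class, the class's rule gives that step's reaction energy at ωB97M-V/def2-TZVP as the one at B3LYP-D3(BJ)/def2-SVP plus 6.0 kcal/mol, usually to within 1.4 kcal/mol, that span's farthest reach from its median; it is the shift's spread that the margin measures: how near either level comes to the true value is another matter. This step by the rule: 9.8 kcal/mol plus 6.0 kcal/mol comes to 15.8 kcal/mol, where ωB97M-V/def2-TZVP gives 14.8 kcal/mol; the difference, 1.0 kcal/mol, is inside the margin; taken over unchanged, the value at B3LYP-D3(BJ)/def2-SVP would lie 5.0 kcal/mol from the one at ωB97M-V/def2-TZVP.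

How often such an estimate holds was counted on some computed cases of the class; for further cases it may hold less often.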